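`C[Si:1](C)(C)[N:8](c1ccc(Cl)cc1)[CH:6]=[O:5]`

The bond to be made is Si1-O5 and the bond to be broken is Si1-N8, in the reaction `C[Si:1](C)(C)[N:8](c1ccc(Cl)cc1)[CH:6]=[O:5]>>C[Si:1](C)(C)[O:5]/[CH:6]=[N:8]/c1ccc(Cl)cc1`. The step drawn here, read from left to right, is a 1,3-shift of a silyl group from nitrogen to oxygen. The molecule on the left is a formamide in which the nitrogen carries two further groups. Its carbon C6 bears one hydrogen and is double-bonded to the oxygen O5. Its nitrogen N8 has three single bonds, to C6, to Si1 and to a benzene ring, and that ring has a chlorine para to N8. Si1 bears three methyl groups, so the silicon on the left is a trimethylsilyl group on nitrogen. The molecule on the right is a silyl imidate, an isomer of the formamide. In it, O5 has two single bonds, one to Si1 and one to C6. C6-O5 drops to a single bond, and N8-C6 rises to a double bond. N8 then has two neighbours, C6 and the chlorinated ring, and the silicon is absent from its surroundings. Neither molecule carries a formal charge. The comparison is of electronic energies in the gas phase; by reaction energy is meant the difference between the reactant and the product, each at its lowest located minimum; one set of geometries, optimised at B3LYP-D3(BJ)/def2-SVP, serves both levels. The reaction energy of this step is -0.8 kcal/mol at M06-2X/def2-TZVP, 0.5 kcal/mol at ωB97M-V/def2-TZVP: a shift of +1.3 kcal/mol; the two levels give the reaction energy opposite signs. Within the class, over 198 counted steps, shifts run from +0.5 kcal/mol to +1.4 kcal/mol in eight cases of ten, with a median of +0.9 kcal/mol; this step is among those counted and lies inside that span. With a further step of this class in hand, the class's rule gives its reaction energy at ωB97M-V/def2-TZVP as the one at M06-2X/def2-TZVP plus 0.9 kcal/mol, usually to within 0.5 kcal/mol (how far the span above reaches from its median); what the margin covers is the shift's spread among the counted steps, not the error of either level. For this step the rule yields -0.8 kcal/mol plus 0.9 kcal/mol, that is 0.1 kcal/mol; at ωB97M-V/def2-TZVP the calculation gives 0.5 kcal/mol, a gap of 0.4 kcal/mol, inside the margin.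

How often such an estimate holds was counted on some computed cases of the class; for further cases it may hold less often.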